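Which groups sit on the reacting atoms of `CC(=O)[N-:9]/[N+:4](C)=[N:5]/C.C[CH:2]=[CH2:1]>>CC(=O)[N:9]1[N:4](C)[N:5](C)[CH2:1][C@@H:2]1C`?

In the azimine `CC(=O)[N-:9]/[N+:4](C)=[N:5]/C`, three nitrogens stand in a chain. The end atom N9 carries an acetyl group and the formal negative charge, the middle atom N4 carries a methyl group and the formal positive charge, and the other end atom N5 carries a methyl group. In propene `C[CH:2]=[CH2:1]`, C2 carries a methyl group and one hydrogen, and C1 is a methylene end.

As drawn, from left to right, this step is a 1,3-dipolar cycloaddition of an azimine to an alkene.

Which bonds are new on the product side? There are two: N5-C1 is one new bond, and N9-C2 is the other.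

Which bonds are gone? No atom leaves either molecule, and no drawn connection is lost. The double bond N5-N4 drops to a single bond, and the double bond C1-C2 drops to a single bond.

What does the product look like? In `CC(=O)[N:9]1[N:4](C)[N:5](C)[CH2:1][C@@H:2]1C`, a saturated ring of five atoms holds three adjacent nitrogens and two adjacent carbons, and it carries no formal charges. The acetyl-bearing N9 and the methyl-bearing C2 are neighbours in this ring, and C2 is drawn as a stereocentre.

Both levels are run on one set of geometries, from B3LYP-D3(BJ)/def2-SVP; each reaction energy is taken between the separate, relaxed molecules of the two sides; the comparison is of electronic energies in the gas phase. This step's reaction energy reads -50.4 kcal/mol at B3LYP-D3(BJ)/def2-SVP and -41.0 kcal/mol at B3LYP-D3(BJ)/def2-TZVP; the shift is +9.4 kcal/mol. Over 232 counted steps of this class, shifts run from +8.5 kcal/mol to +11.5 kcal/mol in eight cases of ten, with a median of +10.0 kcal/mol; this step is among those counted and lies inside that span. For a further step of this class, add 10.0 kcal/mol to its reaction energy at B3LYP-D3(BJ)/def2-SVP to estimate the one at B3LYP-D3(BJ)/def2-TZVP, give or take 1.5 kcal/mol, that span's farthest reach from its median; the margin tells how well the one level can stand in for the other in this class, not how accurate either is. On this step: -50.4 kcal/mol plus 10.0 kcal/mol gives -40.4 kcal/mol, against -41.0 kcal/mol at B3LYP-D3(BJ)/def2-TZVP, 0.6 kcal/mol away, inside the margin.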